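`N#C[C:9]#[N+:4][O-:6].CC(=O)O[CH:3]=[C:1](C)C`

Let us draw the ring of atoms in which the bonds change: C9, N4, O6, C1 and C3, five reacting atoms that form a ring at the saddle point. Three of them come from `N#C[C:9]#[N+:4][O-:6]`, where C9 carries a cyano group, N4 bears the formal positive charge and O6 the formal negative one. The other two come from `CC(=O)O[CH:3]=[C:1](C)C`, where C3 holds the acetoxy group and a hydrogen, and C1 holds two methyl groups.

We read the changes off the drawing. C9-C3 forms and O6-C1 forms, two new bonds in the same step. The triple bond C9-N4 drops to a double bond, and C3-C1 drops to a single bond. What we end up with is `CC(=O)O[C@H:3]1[C:9](C#N)=[N:4][O:6][C:1]1(C)C`, a heterocycle in which C3 is a stereocentre next to the quaternary carbon C1.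

So the connectivity is settled by the drawing alone, and the energy is what remains open. How high is the saddle point above the two molecules? And how far does that number differ when we keep these structures and hand them to another level? The saddle point and the minima on both sides were optimised at B3LYP-D3(BJ)/def2-SVP; every other level is a single point on those structures.

Before any number goes on the board we fix our convention: barriers are counted from the separated molecules; unless something else is named they are given in electronic energy, in the gas phase, at B3LYP-D3(BJ)/def2-SVP. At the geometry's own level we write down a barrier of 10.2 kcal/mol in electronic energy above the separated molecules at B3LYP-D3(BJ)/def2-SVP in the gas phase. We keep to the name order of the levels, and the next entry for this cycloaddition is a barrier of 16.0 kcal/mol in electronic energy above the separated molecules at B3LYP/6-31G(d)//B3LYP-D3(BJ)/def2-SVP in the gas phase. Then comes a barrier of 11.1 kcal/mol in electronic energy above the separated molecules at PBE0-D3(BJ)/def2-SVP//B3LYP-D3(BJ)/def2-SVP in the gas phase. The fourth entry on the board is a barrier of 16.8 kcal/mol in electronic energy above the separated molecules at ωB97X-D/def2-TZVP//B3LYP-D3(BJ)/def2-SVP in the gas phase.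

The reaction energies get a corner of their own. For the closed ring against the two starting molecules, the calculation finds a reaction energy of -43.7 kcal/mol in electronic energy between the separate, relaxed molecules of the two sides at B3LYP-D3(BJ)/def2-SVP in the gas phase. The second line is a reaction energy of -40.3 kcal/mol in electronic energy between the separate, relaxed molecules of the two sides at B3LYP/6-31G(d)//B3LYP-D3(BJ)/def2-SVP in the gas phase. Below it we write a reaction energy of -49.9 kcal/mol in electronic energy between the separate, relaxed molecules of the two sides at PBE0-D3(BJ)/def2-SVP//B3LYP-D3(BJ)/def2-SVP in the gas phase, and then a reaction energy of -48.5 kcal/mol in electronic energy between the separate, relaxed molecules of the two sides at ωB97X-D/def2-TZVP//B3LYP-D3(BJ)/def2-SVP in the gas phase.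

Now the shifts of the barrier against the geometry's own level, in the same order. In electronic energy in the gas phase, the change from B3LYP-D3(BJ)/def2-SVP to B3LYP/6-31G(d)//B3LYP-D3(BJ)/def2-SVP raises the barrier, counted from the separated molecules, by 5.7 kcal/mol. In electronic energy in the gas phase, the change from B3LYP-D3(BJ)/def2-SVP to PBE0-D3(BJ)/def2-SVP//B3LYP-D3(BJ)/def2-SVP moves the barrier, counted from the separated molecules, by 0.9 kcal/mol, which counts as about the same. In electronic energy in the gas phase, the change from B3LYP-D3(BJ)/def2-SVP to ωB97X-D/def2-TZVP//B3LYP-D3(BJ)/def2-SVP raises the barrier, counted from the separated molecules, by 6.6 kcal/mol.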